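Reading the drawing for what sits at the reacting atoms: `C[C:3]#[N+:5][C-:6](c1ccc(C#N)cc1)[CH:2]=[CH2:1]>>C[C:3]1=[N:5][C:6](c2ccc(C#N)cc2)=[CH:2][CH2:1]1` C3 carries a methyl group and is triply bonded to N5. N5 stands between C3 and C6 and bears the formal plus charge. C6 bears the formal minus charge, and it carries two groups: a para-cyanophenyl ring and a vinyl group, whose inner carbon is C2 and whose methylene end is C1. The reactant is an open chain, and the atoms that take part run in the order C1, C2, C6, N5, C3. The methylene end C1 and the methyl-bearing C3 are the two ends of that run. C3-C1 forms, and it is the one new bond in the drawing; nothing breaks outright. The other changes are changes of bond order: C3-N5 drops from a triple to a double bond, C2-C1 drops to a single bond, and C6-C2 rises to a double bond. The product carries no formal charges, and what is new in it is a ring of five atoms. C1 is now a ring methylene, and C2 bears one hydrogen.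
For this reaction's class there is a card (a summary in numbers, counted over reactions of one class), made from 42 reactions that we computed ourselves; as drawn, each is a 1,5-electrocyclisation of a C-vinyl nitrile ylide; without exception they start from a C-vinyl nitrile ylide with methyl on the nitrile carbon and a second group on the carbanion carbon. Measured from the minimum at the reactant end of the path, every barrier here is an electronic energy at ωB97M-V/def2-TZVP//B3LYP-D3(BJ)/def2-SVP in the gas phase. Half of the card's barriers lie under 8.9 kcal/mol, half over it; the middle eight tenths reach from 7.8 kcal/mol to 9.3 kcal/mol. On its own members, one left out at a time, the card's estimate errs by 0.4 kcal/mol on the mean and stays within two kcal/mol for 98% of them. The estimate for this reaction is 8.9 kcal/mol: the median of the members beside it. Computed for this reaction itself, the barrier is 8.9 kcal/mol. Among the card's barriers this one lies inside the span that holds eight of ten. Estimate and calculation agree to the tenth, where the card's mean error is 0.4 kcal/mol. At the saddle point, C3-C1 measures 2.41 Å to 2.47 Å in eight of ten of the card's reactions, 2.43 Å by the card's estimate and 2.42 Å in the calculation.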